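The bonds to be made and broken can be read from `C/[CH:4]=[CH:3]/Br.C[C:1](=[O:6])[O:2][OH:5]>>C[C@H:4]1[C@H:3](Br)[O:5]1.C[C:1]([OH:6])=[O:2]`: C4-O5, C3-O5 and H5-O6 form, and O5-H5 and O5-O2 break. The alkene `C/[CH:4]=[CH:3]/Br` carries a methyl group on C4 and a bromine atom on C3, and each of these two carbons also bears one hydrogen. The peroxy acid `C[C:1](=[O:6])[O:2][OH:5]` contains the chain C1, O2, O5, H5: C1 carries a methyl group and the double-bonded oxygen O6, O2 links C1 to O5, and O5 holds H5. On the left of the arrow O5 is bonded to O2 and H5, and on the right it is bonded to C4 and C3, so it has two bonds on either side with a different pair of neighbours. The C4-C3 bond drops to a single bond, and C4 and C3 each gain a bond to O5. The product `C[C@@H:4]1[O:5][C@H:3]1Br` is an epoxide, a three-membered ring of two carbons and one oxygen, with the methyl group on one ring carbon and the bromine atom on the other. Between the two molecules only one atom changes hands, O5; H5 stays with the acid part and passes from O5 to O6. At C1, the C1-O6 bond drops to a single bond and O2-C1 rises to a double bond. The second product is acetic acid, `C[C:1](=[O:2])[OH:6]`, in which O2 is the double-bonded oxygen and O6 carries the former H5. The bromine atom stays on C3 and the methyl group stays on C4, and the methyl group on C1 also keeps its bond. All eight of the bond changes belong to the same step, with one saddle point on the way from the reactants to the products. What remains to ask is how high that saddle point stands.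

Energies are electronic, at B3LYP-D3(BJ)/def2-SVP; the barrier is counted from the complex of the two partners; each number in a solvent rests on single points at the gas-phase geometries and is set against the gas phase; 0.5 kcal/mol or less counts as about the same. For this step the calculation finds a barrier of 21.2 kcal/mol in the gas phase. Acetonitrile lowers the barrier by 3.1 kcal/mol in the conductor-like model and lowers it by 2.0 kcal/mol in SMD. Toluene lowers the barrier by 1.6 kcal/mol in the conductor-like model and lowers it by 0.8 kcal/mol in SMD. In the conductor-like model the barrier comes out 1.5 kcal/mol lower in acetonitrile than in toluene. The charges are IAO charges. The named atoms are, as drawn, the alkene carbons C3 and C4, the peroxide oxygens O2 and O5, the acid carbon C1 with its oxygen O6, and the hydrogen H5, and at them C4-O5, C3-O5 and H5-O6 form, O5-H5 and O5-O2 break, C4-C3 and C1-O6 drop to single bonds, and O2-C1 rises to a double bond. At the transition state the named atoms bear about as much charge, signs aside, as at the reactant end of the path. In every 100 steps computed alike whose named atoms bear about as much charge, signs aside, at the transition state, acetonitrile in the conductor-like model lowers the barrier in 51, raises it in 16 and leaves it about the same in 33: this step belongs to the 51 with the lower barrier; in SMD acetonitrile lowers this step's barrier.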